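`c1ccc([C:9]2=[CH:7][C:6](=[O:5])[C:4](=[O:8])[N:10]2c2ccncc2)cc1`

The reactant contains a five-membered ring with one nitrogen atom. C4 carries the oxygen O8 and stands between N10 and C6. C6 carries the oxygen O5 and is joined to C7, which bears one hydrogen. C9 bears a phenyl group, and N10 bears a pyridyl group. The change as drawn is `c1ccc([C:9]2=[CH:7][C:6](=[O:5])[C:4](=[O:8])[N:10]2c2ccncc2)cc1>>c1ccc(/[C:9]([CH:7]=[C:6]=[O:5])=[N:10]\c2ccncc2)cc1.[C-:4]#[O+:8]`. As drawn, from left to right, this step is a loss of carbon monoxide from a pyrrole-2,3-dione to an imidoylketene.

Two bonds break, N10-C4 and C4-C6, and C4 leaves the ring with O8. In the drawn product, N10-C9 rises to a double bond, C6-C7 rises to a double bond, and C7-C9 drops to a single bond.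

The forecaster pictured both ring bonds at C4 breaking in one motion through a late, asymmetric transition structure. It judged the height of the barrier from that picture. The forecaster reasoned that the two ring bonds at C4 were strong. It expected the new carbon-oxygen triple bond to repay them only in part. It also expected the conjugated chain of the product to offset some of that cost. The products should therefore lie above the reactant in electronic energy.

For the height of the climb, what follows is electronic energy at ωB97M-V/def2-TZVP on geometries from B3LYP-D3(BJ)/def2-SVP in the gas phase wherever nothing else is named, with each barrier counted from the minimum at the reactant end of the path. For this step the calculation finds a barrier in electronic energy above the minimum at the reactant end of the path at ωB97M-V/def2-TZVP//B3LYP-D3(BJ)/def2-SVP in the gas phase that comes to 39.2 kcal/mol. The blind forecast of 37.0 kcal/mol for the barrier in electronic energy above the minimum at the reactant end of the path at ωB97M-V/def2-TZVP//B3LYP-D3(BJ)/def2-SVP in the gas phase lies 2.2 kcal/mol under the calculated value.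

The bare electronic energy is only one way to count this climb. Zero-point energy enters next, with a barrier in electronic energy with zero-point energy above the minimum at the reactant end of the path at ωB97M-V/def2-TZVP//B3LYP-D3(BJ)/def2-SVP in the gas phase that comes to 35.9 kcal/mol. Enthalpy comes after it, with a barrier in enthalpy above the minimum at the reactant end of the path at ωB97M-V/def2-TZVP//B3LYP-D3(BJ)/def2-SVP in the gas phase that comes to 36.7 kcal/mol. The free energy of activation is the Gibbs free energy of the saddle point minus that of the reactant minimum. The harmonic treatment yields a barrier in free energy (harmonic, 1 atm) above the minimum at the reactant end of the path at ωB97M-V/def2-TZVP//B3LYP-D3(BJ)/def2-SVP in the gas phase that comes to 34.3 kcal/mol. The treatment of the low modes yields a barrier in free energy (low modes after Grimme, 1 atm) above the minimum at the reactant end of the path at ωB97M-V/def2-TZVP//B3LYP-D3(BJ)/def2-SVP in the gas phase that comes to 34.9 kcal/mol. With the standard state changed as well, the same treatment yields a barrier in free energy (low modes after Grimme, 1 M) above the minimum at the reactant end of the path at ωB97M-V/def2-TZVP//B3LYP-D3(BJ)/def2-SVP in the gas phase that comes to 34.9 kcal/mol.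

Turning to the level of theory, on the geometries optimised at B3LYP-D3(BJ)/def2-SVP, the saddle point's and those of the minima on both sides, the barrier in electronic energy above the minimum at the reactant end of the path in the gas phase comes to 40.1 kcal/mol at B3LYP-D3(BJ)/def2-SVP, 35.5 kcal/mol at B3LYP-D3(BJ)/def2-TZVP, 41.1 kcal/mol at M06-2X/6-31G(d), 47.4 kcal/mol at PBE0-D3(BJ)/def2-SVP and 39.2 kcal/mol at ωB97M-V/def2-TZVP.

On the continuum side, going from the gas phase to the SMD (solvation model based on density) continuum model of acetonitrile at B3LYP-D3(BJ)/def2-SVP, in electronic energy, raises the barrier, counted from the minimum at the reactant end of the path, by 5.8 kcal/mol.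

The path ends with a reaction energy in electronic energy between the minima at the two ends of the path at ωB97M-V/def2-TZVP//B3LYP-D3(BJ)/def2-SVP in the gas phase that comes to 23.4 kcal/mol. The blind forecast of 8.0 kcal/mol for the reaction energy in electronic energy between the minima at the two ends of the path at ωB97M-V/def2-TZVP//B3LYP-D3(BJ)/def2-SVP in the gas phase lies 15.4 kcal/mol under the calculated value.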